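`CO/[CH:7]=[CH:2]/[CH:1]=[CH2:4].N#C[C:6]#[CH:5]`

What changes between the two sides of this step, atom by atom?

Begin with the ring of six atoms in which the bonds change, C4, C1, C2, C7, C6 and C5: `CO/[CH:7]=[CH:2]/[CH:1]=[CH2:4].N#C[C:6]#[CH:5]>>CO[C@H:7]1[CH:2]=[CH:1][CH2:4][CH:5]=[C:6]1C#N`. As drawn, from left to right, this step is a Diels-Alder reaction with an alkyne as the dienophile. On the left stand two molecules. The diene `[CH2:4]=[CH:1]/[CH:2]=[CH:7]/OC` is an open chain of four carbons, drawn with double bonds at C7-C2 and C1-C4; C7 carries the methoxy group through its oxygen, and C4 is a methylene end. The alkyne `[CH:5]#[C:6]C#N` has its triple bond at C5-C6, with the cyano group on C6 and a hydrogen on C5. On the right stands one molecule, the cyclohexadiene `CO[C@H:7]1[CH:2]=[CH:1][CH2:4][CH:5]=[C:6]1C#N`. Two bonds form: C4-C5 joins the methylene end of the diene to the hydrogen-bearing carbon of the alkyne, and C7-C6 joins the methoxy-bearing carbon to the cyano-bearing carbon. No bond breaks outright. C4-C1 drops to a single bond, as does C2-C7. C1-C2 rises to a double bond. C5-C6, triple on the left, drops to a double bond. C7 is a new stereocentre in the product, drawn as a single configuration.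

The level is B3LYP-D3(BJ)/def2-SVP in the gas phase, for geometries and harmonic frequencies too; in this class two molecules become one; for both reaction energies the reactant side's energy is taken off the product side's: a difference between the separate, relaxed molecules of the two sides; free energies are for ideal gases at 298.15 K, each species at 1 atm. A correction of +16.3 kcal/mol leads from this step's reaction energy of -61.3 kcal/mol in electronic energy to -45.0 kcal/mol in free energy. +13.1 kcal/mol is the entropy term by itself: two freely moving molecules have become one, which trades translation and rotation for vibration; the remaining +3.2 kcal/mol of the correction comes from zero-point energy and thermal enthalpy. Class aside, over 22,021 computed steps in which two molecules become one, none larger than 28 non-hydrogen atoms, around a median of +18.1 kcal/mol, four in five of the corrections lie from +16.1 kcal/mol to +19.7 kcal/mol; for a similar step of a class not counted here: add 18.1 kcal/mol to its electronic reaction energy; margin 2.0 kcal/mol. That margin comes from the classes counted, most of them cycloadditions, and does not hold for every class: many steps that join two molecules add only about 15 kcal/mol. Narrowed to this class (121 counted steps) the median correction is +16.6 kcal/mol and four in five fall between +15.6 kcal/mol and +19.0 kcal/mol; this step lies inside that range. To estimate the reaction energy in free energy of a further step of this class, add 16.6 kcal/mol to its electronic reaction energy and allow 2.4 kcal/mol, that range's farthest reach from its median; a margin here is on the correction alone, not on the reaction energy's own accuracy. Here the rule by the count of molecules yields -43.2 kcal/mol and the calculation -45.0 kcal/mol: a gap of 1.8 kcal/mol, inside that rule's margin of 2.0 kcal/mol. With the class known, -61.3 kcal/mol plus 16.6 kcal/mol comes to -44.7 kcal/mol, which leaves 0.3 kcal/mol to the computed -45.0 kcal/mol, inside the class's margin of 2.4 kcal/mol; the nearer estimate is the class's.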